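`CC(C)/[CH:9]=[S+:5]/[O-:8].Clc1cccc([C:7]#[CH:6])c1`

How far along its path does the saddle point of this step lie, and where does that place it among the steps of its class?

The bonds change in a ring of five atoms at the saddle point, C9, S5, O8, C7 and C6, and the reaction that brings these atoms into that ring is `CC(C)/[CH:9]=[S+:5]/[O-:8].Clc1cccc([C:7]#[CH:6])c1>>CC(C)[C@@H:9]1[S:5][O:8][C:7](c2cccc(Cl)c2)=[CH:6]1`. As drawn, from left to right, this step is a 1,3-dipolar cycloaddition of a sulfine (a thiocarbonyl oxide) to an alkyne.

The sulfine `CC(C)/[CH:9]=[S+:5]/[O-:8]` brings three of these atoms, a chain of C9, S5 and O8. C9 is joined to S5 by a double bond and bears one hydrogen and an isopropyl group. The central carbon of that group stands next to C9 and carries two methyl groups. S5 has a formal positive charge and O8 a formal negative charge, and these two atoms bear no further group. The alkyne `[CH:6]#[C:7]c1cccc(Cl)c1` brings the other two atoms, C6 and C7, joined by a triple bond. C6 is the terminal carbon and bears one hydrogen. C7 bears a phenyl ring with a chlorine at the meta position, so the chlorine stands on no reacting atom.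

Reading across the arrow, two bonds form. C9-C6 is the new bond from the carbon of the sulfine to the terminal carbon of the alkyne. O8-C7 is the new bond from the oxygen of the sulfine to the alkyne carbon that bears the aryl ring. No bond is lost as drawn. C9-S5 drops to a single bond. C6-C7 drops to a double bond. S5 and O8 are joined by a single line on both sides of the arrow, and their formal charges are gone in the product `CC(C)[C@H]1C=C(c2cccc(Cl)c2)OS1`.

In that product C9 has four different neighbours: hydrogen, the isopropyl group, S5 and C6. C6 keeps its hydrogen and is bonded to both C9 and C7. C7 keeps the chlorophenyl ring and is bonded to O8. S5 has two single bonds, to C9 and to O8. The closed ring runs C9, S5, O8, C7, C6 and back to C9. The isopropyl group and the aryl ring stand on C9 and C7, and C6 separates those two carbons in the ring.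

How far a bond has come means the share that it has made of its change in Wiberg bond order between the path's two ends; energies are electronic, at B3LYP-D3(BJ)/def2-SVP, in the gas phase, counted from the complex of the two partners. This step's barrier is 16.4 kcal/mol and its reaction energy -60.6 kcal/mol. The saddle point in numbers: C9-C6 2.07 Å (bond order 0.41) and O8-C7 2.50 Å (bond order 0.17). There the two forming bonds have come 29% of their way on the mean; in its class, 405 steps computed alike, the median is 30% and eight of ten lie between 28% and 31%: this step lies at the lower edge of that span, within a point of its end. Halved at the median of their reaction energies, -57.5 kcal/mol, these steps show a median of 29% at the saddle points of the more downhill half and of 30% in the other half: within a point of each other: in this class the two halves do not part; this step is of the more downhill half. Three classes computed alike, in the order of their median reaction energies, each with that median and with the median of how far the bonds have come at its saddle points: this step's class, 405 steps: -57.5 kcal/mol, 30%; a ring closure of an alpha-diazoimine to a 1,2,3-triazole, 54 steps: -22.4 kcal/mol, 20%; a 1,5-electrocyclisation of a vinyldiazo compound to a 3H-pyrazole, 58 steps: -2.4 kcal/mol, 41%. In this step's class the bonds have come within 2 points of the class's median in eight of ten or more of the steps: so much to allow for on a next step of the class. The def2-SVP basis is too small for the bonds of oxidised sulfur. With the geometries unchanged, a better level, ωB97M-V/def2-TZVP, gives this step a barrier of 23.9 kcal/mol and a reaction energy of -51.1 kcal/mol. At ωB97M-V/def2-TZVP the median reaction energy for this step's class would be about -50 kcal/mol in place of -57.5 kcal/mol. At ωB97M-V/def2-TZVP the median reaction energy for the 1,5-electrocyclisation of a vinyldiazo compound to a 3H-pyrazole would be about -9 kcal/mol in place of -2.4 kcal/mol.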